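In `C[N:7]1N[C:1](=O)[CH:9](C)[C:5]1=O>>C[CH:9]=[C:5]=O.C[N:7]1N[C:1]1=O`, a methyl group sits on N7, a methyl group and a hydrogen sit on C9, and C1 and C5 each carry a carbonyl oxygen. This step is classed by the bonds that change in it: a carbon-nitrogen bond forms, a carbon-carbon bond breaks, a carbon-nitrogen bond breaks and a carbon-carbon single bond becomes a double bond; the other members are steps that start from one molecule, taken from two public data sets and computed anew, that share this pattern. The sorting looks at the changing bonds and at which of them share an atom, at nothing beyond in the molecule; the members hold up to 10 non-hydrogen atoms. The reactant `C[CH:9]1[C:1](=O)N[N:7](C)[C:5]1=O` is a five-membered ring of three carbons and two adjacent nitrogens. C9 stands between the carbonyl carbons C1 and C5; N7 is bonded to C5 and to the second ring nitrogen, which carries a hydrogen and is bonded to C1. N7 and C1 are separated by that second nitrogen in the ring. At C1 the partner changes: N7-C1 forms and C9-C1 breaks. At C5 the ring nitrogen departs: N7-C5 breaks and C9-C5 rises to a double bond. At the saddle point, N7, C1, C9 and C5 make up a ring of four atoms. Two molecules emerge: `C[CH:9]=[C:5]=O`, a ketene in which C5 is doubly bonded to C9 and to its oxygen while C9 bears the methyl group and a hydrogen, and `C[N:7]1N[C:1]1=O`, a new three-membered ring of N7, the second nitrogen and C1, in which C1 bears its carbonyl oxygen and N7 its methyl group. On geometries from B3LYP-D3(BJ)/def2-SVP throughout: electronic energies in the gas phase, with barriers from the minimum at the reactant end of the path. The barrier of this step: 96.2 kcal/mol at B3LYP-D3(BJ)/def2-SVP; 97.4 kcal/mol at ωB97M-V/def2-TZVP; the move, +1.2 kcal/mol. Of its class 419 steps are computed alike: for them that move has a median of +3.8 kcal/mol, and eight of ten lie between +0.7 kcal/mol and +7.7 kcal/mol: this step lies inside that span. The class's median move, +3.8 kcal/mol, is smaller than the allowance, so it is the allowance that counts; what carries over to a next step computed alike is the barrier at B3LYP-D3(BJ)/def2-SVP plus the class's median, with an allowance of 3.9 kcal/mol, as an estimate of the barrier at ωB97M-V/def2-TZVP: in the class itself that held for eight of ten or more of the steps. Left as it stands, this step's 96.2 kcal/mol at B3LYP-D3(BJ)/def2-SVP lies 1.2 kcal/mol from its barrier at ωB97M-V/def2-TZVP; with the median added the sum reads 100.0 kcal/mol and misses by 2.6 kcal/mol: within the allowance; on this step the median added makes the miss larger, not smaller. The 419 steps counted include this step.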